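A student asks: what happens to this ring in `Cc1ccc([C:3]2=[C:2](C#N)[C:1](=[O:5])[C:6](=[O:10])[O:7]2)cc1>>Cc1ccc([C:3]([C:2](C#N)=[C:1]=[O:5])=[O:7])cc1.[C-:6]#[O+:10]`, and which of its bonds gives way first?

Let us begin with the drawing. The reactant has a five-membered ring with one oxygen in it. C6 carries the exocyclic oxygen O10 and stands between the ring oxygen O7 and C1. C1 carries O5, and C2 bears the cyano group. C3 bears an aryl group with a methyl group at its para position. Two bonds break, O7-C6 and C6-C1, and C6 leaves with O10 as carbon monoxide. As drawn, from left to right, this step is a loss of carbon monoxide from a furan-2,3-dione to an alpha-oxoketene. The drawing asks for more than that: C2-C3 drops to a single bond, while O7-C3 and C1-C2 each rise to a double bond and C6-O10 rises to a triple bond.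

Now, what can one reason out from these structures alone? The forecaster reasoned that the link between two carbonyl carbons in C6-C1 would be weak. It reasoned that breaking this bond would let C1 and O5 start to build the ketene. O7-C6 should be stronger, with lone-pair donation from O7 into the C6 carbonyl. The forecaster expected C6-C1 to stretch first and O7-C6 to go only after the transition state. That would give one transition state with two recognizable stages. The transition state should lie roughly midway. The forecaster judged that such a ring should lose carbon monoxide on moderate heating, and it guessed the barrier from that.

Now we can turn to the calculation. By bond order is meant the Wiberg bond order in the IAO basis, by charge the IAO charge. Here the level is B3LYP-D3(BJ)/def2-SVP in the gas phase, energies are told in electronic energy and a barrier is measured from the minimum at the reactant end of the path, save where something else is named.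

For O7-C6 and C6-C1 on the climb, at 49% of the stretch of the path in which the bonds change, the electronic energy at B3LYP-D3(BJ)/def2-SVP in the gas phase is 33.1 kcal/mol above the minimum at the reactant end of the path, with O7-C6 at 2.10 Å (bond order 0.23), C6-C1 at 2.08 Å (0.37).

Where does the transition state lie? The transition state comes at 58% of the stretch of the path in which the bonds change. The blind forecast that the transition state would be central does not hold: at the transition state the two breaking bonds stand, on average, at 76% of their change in bond order; under 40% counts as early and over 60% as late, so it is late; the per cent of the stretch measures something else, the place on the way.

How high is that saddle point? The climb comes out as a barrier that comes to 30.0 kcal/mol in electronic energy above the minimum at the reactant end of the path at ωB97M-V/def2-TZVP//B3LYP-D3(BJ)/def2-SVP in the gas phase. Beside it stands a barrier that comes to 33.4 kcal/mol in electronic energy above the minimum at the reactant end of the path at B3LYP-D3(BJ)/def2-SVP in the gas phase. The blind forecast of 30.0 kcal/mol for the barrier in electronic energy above the minimum at the reactant end of the path at B3LYP-D3(BJ)/def2-SVP in the gas phase proved 3.4 kcal/mol too low.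

Do the two bonds change together, or one after the other? The blind forecast that C6-C1 would change before O7-C6 along the path does not hold: along the path C6-C1 lags behind O7-C6. Taking each bond in turn, O7-C6 is half changed at 25% of the stretch of the path in which the bonds change, while C6-C1 is half changed at 44% of that stretch. On the shape of the path: the blind forecast that the path would run in two stages does not hold: the path runs in one stage.

Look once more at O7-C6 and C6-C1 past the saddle point: at 76% of the stretch of the path in which the bonds change, the electronic energy at B3LYP-D3(BJ)/def2-SVP in the gas phase is 32.5 kcal/mol above the minimum at the reactant end of the path, with O7-C6 at 2.34 Å (bond order 0.10), C6-C1 at 2.44 Å (0.13). The path goes on beyond the point at 76% of that stretch: the energy there is still 7.9 kcal/mol above the minimum at the product end of the path. The whole step has a reaction energy of 24.6 kcal/mol in electronic energy between the minima at the two ends of the path at B3LYP-D3(BJ)/def2-SVP in the gas phase. On the same geometries the more reliable ωB97M-V/def2-TZVP gives this step a reaction energy of +15.9 kcal/mol.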